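Drawn with labels on the reacting atoms, the reaction is `[CH:7]#[N+:5][CH2-:1].CC[C:2]1=[CH:8]CCCC1>>CC[C@:2]12CCCC[C@H:8]1[CH:7]=[N:5][CH2:1]2`. C2 carries an ethyl group and C8 carries one hydrogen, and both atoms belong to the ring of the alkene. That ring has six members. In the other partner, C1 is a methylene end with a formal negative charge. N5 bears a formal positive charge and stands between C1 and C7, and C7 carries one hydrogen and is tied to N5 by a triple bond.

What has to change? Two bonds form, C7-C8 and C1-C2, while C8-C2 drops to a single bond and N5-C7 drops to a double bond. The product has a new five-membered ring fused to the six-membered one. The step drawn here, read from left to right, is a 1,3-dipolar cycloaddition of a nitrile ylide to an alkene.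

How high is the barrier of this step, in which kind of energy, and counted from where? What follows is electronic energy at ωB97M-V/def2-TZVP on geometries from B3LYP-D3(BJ)/def2-SVP in the gas phase, with each barrier counted from the separated molecules, wherever nothing else is named. On this footing the saddle point has a 13.1 kcal/mol barrier in electronic energy above the separated molecules at ωB97M-V/def2-TZVP//B3LYP-D3(BJ)/def2-SVP in the gas phase.

What becomes of that number once the vibrations enter? With zero-point energy included, the saddle point has a 14.6 kcal/mol barrier in electronic energy with zero-point energy above the separated molecules at ωB97M-V/def2-TZVP//B3LYP-D3(BJ)/def2-SVP in the gas phase. Enthalpy gives a 13.9 kcal/mol barrier in enthalpy above the separated molecules at ωB97M-V/def2-TZVP//B3LYP-D3(BJ)/def2-SVP in the gas phase. The step in free energy comes out with a 26.8 kcal/mol barrier in free energy (harmonic, 1 atm) above the separated molecules at ωB97M-V/def2-TZVP//B3LYP-D3(BJ)/def2-SVP in the gas phase.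

Does the handling of soft vibrations move the free energy? The treatment of low modes after Grimme gives each vibration an entropy between that of a harmonic oscillator and that of a free rotor, closer to the rotor the softer the vibration, and it leaves zero-point energy and enthalpy harmonic. With this treatment the calculation arrives at a 27.0 kcal/mol barrier in free energy (low modes after Grimme, 1 atm) above the separated molecules at ωB97M-V/def2-TZVP//B3LYP-D3(BJ)/def2-SVP in the gas phase.

And the standard state? On passing to the other standard state, the harmonic treatment gives a 24.9 kcal/mol barrier in free energy (harmonic, 1 M) above the separated molecules at ωB97M-V/def2-TZVP//B3LYP-D3(BJ)/def2-SVP in the gas phase. The treatment after Grimme, at that same state, gives a 25.1 kcal/mol barrier in free energy (low modes after Grimme, 1 M) above the separated molecules at ωB97M-V/def2-TZVP//B3LYP-D3(BJ)/def2-SVP in the gas phase.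

From where else can the count begin? Up to here the zero has been the separated molecules. The two partners also form a complex, and that minimum is a starting point of its own. From it the saddle point has a 16.8 kcal/mol barrier in electronic energy above the complex of the two partners at ωB97M-V/def2-TZVP//B3LYP-D3(BJ)/def2-SVP in the gas phase. The same zero, in free energy with the low modes after Grimme, comes with a 19.6 kcal/mol barrier in free energy (low modes after Grimme, 1 M) above the complex of the two partners at ωB97M-V/def2-TZVP//B3LYP-D3(BJ)/def2-SVP in the gas phase.

How far apart do the two zeros lie at the level of the geometries? Counted from the complex of the two partners the barrier in electronic energy at B3LYP-D3(BJ)/def2-SVP in the gas phase is 4.9 kcal/mol higher than counted from the separated molecules. The depth of the complex is no sharp number here: in a double-zeta basis close partners borrow each other's basis functions, and that lowers both the complex and the transition state by a few kcal/mol against the separated molecules.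

Where does the step lead? The path ends with a -60.0 kcal/mol reaction energy in electronic energy between the minima at the two ends of the path at B3LYP-D3(BJ)/def2-SVP in the gas phase. The step has a -68.0 kcal/mol reaction energy in electronic energy between the minima at the two ends of the path at ωB97M-V/def2-TZVP//B3LYP-D3(BJ)/def2-SVP in the gas phase.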